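The bonds to be made and broken in `C[C:1]([CH3:4])=[CH:9][CH-:6][N+:8]#[C:5]c1ccco1>>C[C:1](=[CH2:4])/[CH:9]=[CH:6]\[N:8]=[CH:5]\c1ccco1` are H4-C5, which forms, and H4-C4, which breaks. As drawn, from left to right, this step is a [1,6] shift of hydrogen from a methyl group, cis to the dipole on the far carbon of the vinyl group, to the nitrile carbon of a C-vinyl nitrile ylide, giving a 2-azatriene. The reactant carries its formal charges on adjacent atoms: C6 is the negative carbon and bears one hydrogen, and N8 is the positive nitrogen. N8 is triply bonded to C5, and C5 bears a furan ring, attached through the ring carbon next to the oxygen, and no hydrogen. On its other side C6 is joined to C9, which bears one hydrogen and is double-bonded to C1. C1 carries two methyl groups; C4 is the carbon of one of them, with H4 among its three hydrogens. The chain from C4 to C5 runs through six atoms, and H4 passes from one end of it to the other. In the product, C4-C1 rises to a double bond, C9-C6 rises to a double bond, and C1-C9 drops to a single bond. C4 is now a methylene end. N8 and C5 are joined by a double bond, C5 bears the former H4 beside the furan ring, and the formal charges are gone. Gas phase, electronic energies, barriers from the reactant at its lowest located minimum; the geometries come from B3LYP-D3(BJ)/def2-SVP. Between B3LYP-D3(BJ)/def2-SVP and ωB97M-V/def2-TZVP this step's barrier moves by +3.1 kcal/mol: from 13.4 kcal/mol to 16.5 kcal/mol. Computed alike, 166 steps of its class show a median move of +2.8 kcal/mol; between +2.0 kcal/mol and +3.6 kcal/mol fall eight of ten moves: this step lies inside that span. The ωB97M-V/def2-TZVP barrier of a next step computed alike is estimated from its B3LYP-D3(BJ)/def2-SVP barrier by adding the class's median, and 0.8 kcal/mol is the allowance: no fewer than eight of ten counted steps lay within the allowance. With nothing added this step's barriers at B3LYP-D3(BJ)/def2-SVP and at ωB97M-V/def2-TZVP lie 3.1 kcal/mol apart; the sum with the median is 16.2 kcal/mol, 0.3 kcal/mol the distance left: within the allowance. This step is one of the 166 steps counted.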